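How far along its path does the saddle point of this step lie, and does that go with the other steps of its class?

Let us begin at the reactant end of the path, where no bond has started to change yet and each of the two molecules still has the connections it has as drawn. The whole step, with labels on the reacting atoms, is `CC(C)(C)[C:9]#[N+:3][CH2-:4].C[C:7]#[C:1]Br>>CC(C)(C)[C:9]1=[N:3][CH2:4][C:7](C)=[C:1]1Br`.

The step drawn here, read from left to right, is a 1,3-dipolar cycloaddition of a nitrile ylide to an alkyne.

Take the ylide on its own, `CC(C)(C)[C:9]#[N+:3][CH2-:4]`. Its three reacting atoms run in a chain: C9, N3, C4. C9 is triple-bonded to N3, and N3 carries a formal positive charge. N3 is also joined to C4, a methylene end with a formal negative charge. C4 carries two hydrogens and nothing else beyond N3. C9 carries a tert-butyl group, so a carbon with three methyl groups on it stands right next to this reacting atom.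

Now the alkyne, `C[C:7]#[C:1]Br`. C1 and C7 are the two carbons of its triple bond. C1 bears a bromine atom and C7 bears a methyl group, so each end of the triple bond has one substituent, and the two substituents are different.

Next, what has to happen between the two ends of the path. Two bonds form, and each joins the ylide to the alkyne. C9-C1 is a new bond between the carbon with the tert-butyl group and the carbon with the bromine. C4-C7 is a new bond between the methylene end and the carbon with the methyl group. No bond is drawn as breaking in this step.

The product is `CC(C)(C)[C:9]1=[N:3][CH2:4][C:7](C)=[C:1]1Br`, a five-membered ring of four carbons and one nitrogen. Going round it, the atoms are C9, N3, C4, C7 and C1. C1-C7, a triple bond in the alkyne, stands as a double bond in the ring, with the bromine on C1 and the methyl group on C7; C9-N3, a triple bond in the ylide, also stands as a double bond. C9 keeps its tert-butyl group, so the bromine and the tert-butyl group sit on neighbouring ring carbons. C4 is now a ring methylene between N3 and C7, and the product is drawn with no formal charges.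

A bond's progress is the share made of its change in Wiberg bond order from end to end of the path; the energies, electronic, in the gas phase, at B3LYP-D3(BJ)/def2-SVP, count from the complex of the two partners.

12.0 kcal/mol up to the saddle point, -90.8 kcal/mol from end to end of the path.

The saddle point in numbers: C9-C1 2.47 Å (bond order 0.19) and C4-C7 2.62 Å (bond order 0.16).

17%: so far, on the mean, the two forming bonds have come at the saddle point; over 46 steps of the class, computed alike, the median is 16%, and the middle eight tenths run from 14% to 20%: this step lies inside that span.

Of these steps the half with a reaction energy of -91.5 kcal/mol or under has its saddle points at a median of 16%, the other half at 17%: within a point of each other: in this class the two halves do not part; this step is of the less downhill half.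

Its class beside two others computed alike, in the order of their median reaction energies; each gives that median and the median of how far the bonds have come at the saddle points: this step's class, 46 steps: -91.5 kcal/mol, 16%; a [2+2] cycloaddition of a ketene with an alkene to a cyclobutanone, 53 steps: -28.4 kcal/mol, 41%; a loss of carbon monoxide from a pyrrole-2,3-dione to an imidoylketene, 49 steps: +39.7 kcal/mol, 75%.

On a next step of this step's class allow for 4 points to either side of the class's median: eight of ten or more of its steps lie within that. At the more reliable ωB97M-V/def2-TZVP the median reaction energy for the loss of carbon monoxide from a pyrrole-2,3-dione to an imidoylketene would be about +31 kcal/mol in place of +39.7 kcal/mol.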